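On seeing the two structures, the forecaster thought of a ring closing across itself. Look at them with me. The reactant is `N[c:8]1[cH:4][n:6][nH][c:2]1O`, a five-membered ring with two adjacent nitrogens, an amino group on C8 and a hydroxy group on C2. The product is `N[C:8]1=[CH:4][N:6]2N[C:2]21O`. What has to happen? A new bond C2-N6 forms, and no bond breaks. That one bond cuts the five-membered ring into a three-membered ring and a four-membered ring, joined along C2-N6.

How did the reasoning go from there? The forecaster reasoned that the closure would give up the stabilization of the cyclic pi system. It reasoned that two small rings would have to be paid for at once. The product should therefore lie high above the reactant, and the barrier was expected to be at least as high as that climb. The forecaster judged that the amino and hydroxy groups would help only at the margin. For the size of the barrier, it reasoned that a value typical of closures of this kind should apply.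

And the look of the transition state? The forecaster argued that a costly climb should place the saddle point close to the product, so it expected a late transition state. The new bond should then be largely made there, and the guessed length was expected to lie nearer the product's value than the reactant's separation.

Now you turn to the calculation, geometry first. At the saddle point the reacting atoms C2 and N6 form a ring of three atoms with the bridging nitrogen. The calculation gives C2-N6 at 1.90 Å at the transition state, and at the other side it gives C2-N6 at 1.44 Å at the product end of the path. How far has the bond come by then? One convention before you read on: by bond order is meant the Wiberg bond order in the IAO basis, by charge the IAO charge, at B3LYP-D3(BJ)/def2-SVP. The calculation gives a C2-N6 bond order of 0.42 at the transition state, and C2-N6 has made 36% of its change in bond order. Around the ring it gives a C2-C8 bond order of 0.92, a C8-C4 bond order of 1.65 and a C4-N6 bond order of 1.14. As for the course of the path, along the path the bonds change in one stage. What about the charges on the two atoms that join? At the start the calculation gives a charge of 0.27 e on C2 at the reactant end of the path and a charge of -0.26 e on N6. At the saddle point it gives a charge of 0.46 e on C2 at the transition state and a charge of -0.40 e on N6.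

Now the energies, and again a convention: the level is ωB97M-V/def2-TZVP//B3LYP-D3(BJ)/def2-SVP in the gas phase and the energies are given in electronic energy, unless something else is named; a barrier is counted from the minimum at the reactant end of the path. For the product side the calculation gives a reaction energy of 72.4 kcal/mol in electronic energy between the minima at the two ends of the path at ωB97M-V/def2-TZVP//B3LYP-D3(BJ)/def2-SVP in the gas phase. For the climb it gives a barrier of 97.9 kcal/mol in electronic energy above the minimum at the reactant end of the path at ωB97M-V/def2-TZVP//B3LYP-D3(BJ)/def2-SVP in the gas phase.

You can now go through the guesses one by one. On the length of the new bond: the blind forecast of 1.85 Å for C2-N6 at the transition state came out 0.05 Å too short, which counts as a hit. On the position of the saddle point: the blind forecast that the transition state would be late does not hold: the saddle point is early. On the height of the climb: the blind forecast of 70.0 kcal/mol for the barrier in electronic energy above the minimum at the reactant end of the path at ωB97M-V/def2-TZVP//B3LYP-D3(BJ)/def2-SVP in the gas phase came out 27.9 kcal/mol too low.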